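In the ylide `C/[N+:9]([CH2-:6])=[CH:8]/C#N` the methylene end C6 carries the formal negative charge, N9 carries the positive charge and a methyl group, and C8 bears a cyano group. In the alkene `C1CC1[CH:1]=[CH2:3]` the carbon C1 bears a cyclopropyl ring, while C3 is an unsubstituted methylene end. The bonds C8-C1 and C6-C3 form, which gives the five-membered ring of `C[N:9]1[CH2:6][CH2:3][C@@H:1](C2CC2)[C@@H:8]1C#N`. In that ring the cyclopropyl and cyano groups stand on neighbouring carbons. The transition state has the endo shape.

From the structures alone, the forecaster reasoned that the cyano group would pull electron density out of the dipole and leave C6 as its nucleophilic end. The forecaster judged the alkene to be unactivated, so that the match between the partners would be only moderate. It reasoned that the ylide should be reactive by itself but that the alkene would offer little pull, and it expected a barrier above those of activated alkenes. For the reaction energy the forecaster argued that two pi bonds would be traded for two sigma bonds and that the charge separation would be quenched, so a large release of energy was expected.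

A convention is needed at this point: energies are given in electronic energy at ωB97M-V/def2-TZVP//B3LYP-D3(BJ)/def2-SVP in the gas phase, unless something else is named, and a barrier is counted from the separated molecules. On that footing the saddle point has a barrier in electronic energy above the separated molecules at ωB97M-V/def2-TZVP//B3LYP-D3(BJ)/def2-SVP in the gas phase that comes to 3.7 kcal/mol. The blind forecast of 15.0 kcal/mol for the barrier in electronic energy above the separated molecules at ωB97M-V/def2-TZVP//B3LYP-D3(BJ)/def2-SVP in the gas phase lies 11.3 kcal/mol over the calculated value. The ring closure itself has a reaction energy in electronic energy between the separate, relaxed molecules of the two sides at ωB97M-V/def2-TZVP//B3LYP-D3(BJ)/def2-SVP in the gas phase that comes to -64.1 kcal/mol. As to that energy, the blind forecast of -40.0 kcal/mol for the reaction energy in electronic energy between the separate, relaxed molecules of the two sides at ωB97M-V/def2-TZVP//B3LYP-D3(BJ)/def2-SVP in the gas phase lies 24.1 kcal/mol over the calculated value.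

The same saddle point can be quoted in other kinds of energy. With vibrations included, going from electronic energy to electronic energy with zero-point energy at B3LYP-D3(BJ)/def2-SVP in the gas phase raises the barrier, counted from the separated molecules, by 1.7 kcal/mol. Next, going from electronic energy to enthalpy at B3LYP-D3(BJ)/def2-SVP in the gas phase moves the barrier, counted from the separated molecules, by 1.0 kcal/mol, which counts as about the same. The step to free energy is of another size: going from electronic energy to free energy (harmonic, 1 atm) at B3LYP-D3(BJ)/def2-SVP in the gas phase raises the barrier, counted from the separated molecules, by 15.0 kcal/mol. With the other treatment of the low modes, going from electronic energy to free energy (low modes after Grimme, 1 atm) at B3LYP-D3(BJ)/def2-SVP in the gas phase raises the barrier, counted from the separated molecules, by 15.1 kcal/mol. A standard state fixes the concentration or pressure at which every species is counted, and for dissolved species the usual choice is unit molar concentration. With that standard state the calculation finds a barrier in free energy (harmonic, 1 M) above the separated molecules at ωB97M-V/def2-TZVP//B3LYP-D3(BJ)/def2-SVP in the gas phase that comes to 16.8 kcal/mol.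

The remaining choice is the starting point of the count. The two partners form a complex on the way to the saddle point, and from it the climb is a barrier in electronic energy above the complex of the two partners at ωB97M-V/def2-TZVP//B3LYP-D3(BJ)/def2-SVP in the gas phase that comes to 9.2 kcal/mol. In free energy the same zero gives a barrier in free energy (harmonic, 1 M) above the complex of the two partners at ωB97M-V/def2-TZVP//B3LYP-D3(BJ)/def2-SVP in the gas phase that comes to 12.4 kcal/mol.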